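Start with what is on the page. The alkyne `FC(F)(F)[C:7]#[C:3]c1ccccc1` has a trifluoromethyl group on C7 and a phenyl ring on C3, and those two carbons share the triple bond. The other partner, `F[C:9]F`, is a single carbon, C9, carrying two fluorines. The whole change is drawn as `F[C:9]F.FC(F)(F)[C:7]#[C:3]c1ccccc1>>FC(F)(F)[C:7]1=[C:3](c2ccccc2)[C:9]1(F)F`. Two bonds form, C9-C7 and C9-C3, and both start from the same carbon. The product is drawn with a three-membered ring that keeps one double bond.

The step drawn here, read from left to right, is an addition of a singlet carbene to an alkyne (a cyclopropene forms).

From these structures alone, the forecaster reasoned that the fluorine lone pairs would feed the empty orbital on C9 and tame the carbene. It thought the trifluoromethyl group on C7 would make the triple bond a poorer donor. The phenyl ring on C3 was thought to offer some help through its polarizability. The forecaster expected a sluggish addition overall, with a barrier above those of unstabilized carbenes.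

On the energy of the whole step, the forecaster reasoned that using up the carbene and trading a triple bond for two new single bonds should pay well. It expected the tight ring and the two fluorines on C9 to take part of that back. Even so, the step should run clearly downhill.

The first question is how high the climb is. The level is ωB97M-V/def2-TZVP//B3LYP-D3(BJ)/def2-SVP in the gas phase and the energies are given in electronic energy, unless something else is named; a barrier is counted from the separated molecules. The bare electronic energy comes first, and the calculation arrives at a barrier of 5.6 kcal/mol in electronic energy above the separated molecules at ωB97M-V/def2-TZVP//B3LYP-D3(BJ)/def2-SVP in the gas phase. The blind forecast of 12.0 kcal/mol for the barrier in electronic energy above the separated molecules at ωB97M-V/def2-TZVP//B3LYP-D3(BJ)/def2-SVP in the gas phase lies 6.4 kcal/mol over the calculated value.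

That figure treats the atoms as sitting still. Zero-point energy is the vibrational energy that a molecule keeps even at absolute zero. With that term included, the saddle point stands at a barrier of 6.4 kcal/mol in electronic energy with zero-point energy above the separated molecules at ωB97M-V/def2-TZVP//B3LYP-D3(BJ)/def2-SVP in the gas phase. Thermal terms come next, and the step shows a barrier of 6.1 kcal/mol in enthalpy above the separated molecules at ωB97M-V/def2-TZVP//B3LYP-D3(BJ)/def2-SVP in the gas phase.

Free energy is the next stop on the list: going from electronic energy to free energy (harmonic, 1 atm) at B3LYP-D3(BJ)/def2-SVP in the gas phase raises the barrier, counted from the separated molecules, by 12.6 kcal/mol. The quoted figure becomes a barrier of 18.2 kcal/mol in free energy (harmonic, 1 atm) above the separated molecules at ωB97M-V/def2-TZVP//B3LYP-D3(BJ)/def2-SVP in the gas phase. A different handling of the soft vibrations brings a barrier of 18.8 kcal/mol in free energy (low modes after Grimme, 1 atm) above the separated molecules at ωB97M-V/def2-TZVP//B3LYP-D3(BJ)/def2-SVP in the gas phase. Change the standard state, and the same handling yields a barrier of 16.9 kcal/mol in free energy (low modes after Grimme, 1 M) above the separated molecules at ωB97M-V/def2-TZVP//B3LYP-D3(BJ)/def2-SVP in the gas phase. The harmonic counterpart is a barrier of 16.3 kcal/mol in free energy (harmonic, 1 M) above the separated molecules at ωB97M-V/def2-TZVP//B3LYP-D3(BJ)/def2-SVP in the gas phase.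

Now to where the step leads. The path ends with a -49.8 kcal/mol reaction energy in electronic energy between the minima at the two ends of the path at ωB97M-V/def2-TZVP//B3LYP-D3(BJ)/def2-SVP in the gas phase. Beside it stands a -54.4 kcal/mol reaction energy in electronic energy between the minima at the two ends of the path at B3LYP-D3(BJ)/def2-SVP in the gas phase. The last figure is a -52.0 kcal/mol reaction energy in electronic energy between the separate, relaxed molecules of the two sides at ωB97M-V/def2-TZVP//B3LYP-D3(BJ)/def2-SVP in the gas phase. The blind forecast of -40.0 kcal/mol for the reaction energy in electronic energy between the separate, relaxed molecules of the two sides at ωB97M-V/def2-TZVP//B3LYP-D3(BJ)/def2-SVP in the gas phase lies 12.0 kcal/mol over the calculated value.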